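In the step `N#C[C:6]1=[CH:9]C[CH:8]=[CH:3]1.COC[C:4](C)=[S:1]>>COC[C@@:4]1(C)[C@@H:8]2C[C@@H:9]([C:6](C#N)=[CH:3]2)[S:1]1`, a cyano group sits on C6, and C4, the carbon of the carbon-sulfur double bond, carries a methyl group and a methoxymethyl group. Partner A is `N#C[C:6]1=[CH:9]C[CH:8]=[CH:3]1`, which bears C3, C6, C8 and C9, and partner B is `COC[C:4](C)=[S:1]`, which bears S1 and C4. As drawn, from left to right, this step is a hetero-Diels-Alder reaction of a diene with a thiocarbonyl compound. In the five-membered ring of partner A, C6 is doubly bonded to C9 and singly bonded to C3, C3 is doubly bonded to C8, and a methylene group links C8 and C9. The cyano group thus stands on a ring carbon directly bonded to C9, which is one of the two carbons that must take up a new bond. Two bonds form, C8-C4 and C9-S1. C4-S1, C6-C9 and C8-C3 each drop to a single bond, and C3-C6 rises to a double bond. To follow these changes, by bond order is meant the Wiberg bond order in the IAO basis, at B3LYP-D3(BJ)/def2-SVP. Do the two new bonds form at one pace, or does one of them run ahead? Where between reactant and product does the saddle point lie?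

The reacting atoms form a ring of six atoms in an endo transition state, with the methoxymethyl group as the reference. The optimised saddle point shows lengths of 2.28 Å for C8-C4 and 2.50 Å for C9-S1 at the transition state. The product has C8-C4 at 1.58 Å at the product end of the path and C9-S1 at 1.88 Å. How far has each new bond come? The bond order of C8-C4 at the transition state, 0.33, and that of C9-S1, 0.34, are about the same, and C9-S1 and C8-C4 are about equally far along at the transition state. In the bonds of the old framework, the calculation finds a C3-C6 bond order of 1.31 at the transition state, a C6-C9 bond order of 1.40 and a C4-S1 bond order of 1.46. On average the two forming bonds stand at 35% of their change in bond order, and this is an early transition state. Along the path C9-S1 and C8-C4 change together, and the path has a single stage. The saddle point has a single imaginary frequency of 340i cm-1, and of the stretching of the two forming bonds in the imaginary mode, C8-C4 makes up 72%.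

For the energies, the level is ωB97M-V/def2-TZVP//B3LYP-D3(BJ)/def2-SVP in the gas phase, the energies are given in free energy (harmonic, 1 M) and a barrier is counted from the separated molecules, unless something else is named. Which pairing of occupied and empty orbitals has the narrower gap? The gap from the HOMO of partner A to the LUMO of partner B at B3LYP-D3(BJ)/def2-SVP, 4.9 eV, is larger than the gap from the HOMO of partner B to the LUMO of partner A at B3LYP-D3(BJ)/def2-SVP, 4.1 eV. What does it cost to bend each partner into its shape at the saddle point? The electronic distortion energy of partner A at B3LYP-D3(BJ)/def2-SVP in the gas phase, 12.1 kcal/mol, is larger than that of partner B, 8.1 kcal/mol. Set against this stands an electronic interaction energy of -19.1 kcal/mol between the two distorted partners at the transition state at B3LYP-D3(BJ)/def2-SVP in the gas phase. How high is the climb overall? The calculation gives a 21.0 kcal/mol barrier at ωB97M-V/def2-TZVP//B3LYP-D3(BJ)/def2-SVP in the gas phase, in free energy (harmonic, 1 M), above the separated molecules. Where does the step end? It closes with a reaction energy of -14.0 kcal/mol at ωB97M-V/def2-TZVP//B3LYP-D3(BJ)/def2-SVP in the gas phase, in free energy (harmonic, 1 M), between the separate, relaxed molecules of the two sides.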